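`c1ccc([N+:7](=[CH2:1])[O-:4])cc1.C[C:2]#[CH:6]>>C[C:2]1=[CH:6][CH2:1][N:7](c2ccccc2)[O:4]1`

`CC[N+:7](=[CH2:1])[O-:4].C[C:2]#[CH:6]>>CC[N:7]1[CH2:1][CH:6]=[C:2](C)[O:4]1`

The pair shown is made of two reactions of a single class: from left to right as drawn, a 1,3-dipolar cycloaddition of a nitrone to an alkyne each time.

The phenyl member and the ethyl member share one alkyne and one set of labelled reacting atoms. On the left-hand side of each stand two molecules: a nitrone, in which C1 is a methylene end doubly bonded to N7 and N7 carries O4, with a formal positive charge on N7 and a formal negative charge on O4; and the alkyne, whose triple bond joins C6, bearing hydrogen, to C2, bearing a methyl group. On the right-hand side of each stands a single molecule with a ring of five atoms, running O4, N7, C1, C6, C2 and back to O4. The right-hand side has two bonds that the left-hand side lacks: C1-C6 forms and O4-C2 forms. C1-N7 drops to a single bond, C6-C2 drops to a double bond, and the formal charges on N7 and O4 are gone. The one group that is changed is the substituent on N7: a phenyl ring in the phenyl member, an ethyl group in the ethyl member. On both sides it is bonded directly to N7, an atom whose bonds change, and it lies two bonds from C1 and from O4, which each take up a new bond.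

The level B3LYP-D3(BJ)/def2-SVP and electronic energy are common to the four reaction energies; both reaction energies are defined alike: the difference between the separate, relaxed molecules of the two sides, with the left-hand side subtracted; lower means further towards the negative; at 1.0 kcal/mol or less apart, two reaction energies are too close to call; in the solvent model no structure is relaxed again: reactants and products stand as optimised in the gas phase.

In the gas phase the phenyl member shows a reaction energy of -55.5 kcal/mol, the ethyl member one of -50.6 kcal/mol; the two differ by 4.9 kcal/mol, with the phenyl member the lower.

For the reaction energy in a conductor-like polarizable continuum model of acetonitrile the calculation returns -50.4 kcal/mol for the phenyl member and -45.3 kcal/mol for the ethyl member; the two differ by 5.1 kcal/mol, with the phenyl member the lower.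

The difference, the ethyl member's reaction energy less the phenyl member's, is what a formal exchange would cost or give: the ethyl member's reaction forwards together with the phenyl member's backwards.

Between the gas phase and the conductor-like model of acetonitrile the shifts in reaction energy are +5.1 kcal/mol for the phenyl member, +5.3 kcal/mol for the ethyl member; the difference reads +4.9 kcal/mol in the gas phase and +5.1 kcal/mol in the conductor-like model of acetonitrile and so changes by 0.2 kcal/mol.

The count for this class covers 301 pairs built from 307 reactions: a reaction energy shifts by 5.4 kcal/mol in the median, a difference by 0.4 kcal/mol (sizes only); eight in ten differences change by 1.0 kcal/mol at most; for the 193 pairs that can be ranked in the gas phase, the ranking in the conductor-like model of acetonitrile is the same in 174, reversed in none and too close to call in 19; this pair is part of that count.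

If the pair is a new one of this class, the difference in the gas phase serves as the estimate in the conductor-like model of acetonitrile, to within 1.0 kcal/mol eight times out of ten; in 174 of the 193 ranked pairs the lower member stays the same; one reaction energy alone shifts by 5.4 kcal/mol in the median, at least double the 0.4 kcal/mol of a difference; the counts compare one setting with the other and give no verdict on the continuum model.

This pair's own difference changes by 0.2 kcal/mol between the two settings, within the rule's 1.0 kcal/mol; the phenyl member stays the lower member, in the gas phase and in the conductor-like model of acetonitrile.

How often such an estimate holds was counted on some computed cases of the class; for further cases it may hold less often.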